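I start with what is drawn. The first partner is `[H]/[N:5]=[CH:1]/C`, an imine. Its carbon C1 carries a methyl group and a hydrogen. Its nitrogen N5 carries a hydrogen. The second partner is `N[CH:6]=[O:3]`. Its carbon C6 carries an amino group and a hydrogen, and it is doubly bonded to O3. The product is `C[C@H]1N[C@@H](N)O1`, a ring of four atoms in which carbon and heteroatom alternate.

I list what must happen. N5-C6 forms. C1-O3 forms. The double bond C6-O3 drops to a single bond. The double bond C1-N5 drops to a single bond. The four reacting atoms make up the ring of the transition state.

What would one expect from the structures alone? The forecaster reasoned that the lone pair on N5 is the readiest nucleophile of the pair. It reasoned that C6 is the electrophile, though the amino group should weaken it. The forecaster thought that attack of oxygen on the imine carbon would leave negative charge on nitrogen, where it should be poorly held. So N5-C6 was expected to change before C1-O3. The forecaster assumed that no intermediate would appear, so the path should run in one stage. The forecaster judged that the product should be less stable than the partners, so the transition state should be late. The forecaster argued that spending two pi bonds and the conjugation of the amide should be costly, and it guessed a barrier on that ground.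

Now I walk the path. I fix the conventions at the outset: the level is B3LYP-D3(BJ)/def2-SVP in the gas phase and the energies are given in electronic energy, unless something else is named; a barrier is counted from the complex of the two partners. Also, charges are IAO charges and bond orders are Wiberg bond orders in the IAO basis.

I look at the two gaps across the ring at the reactant end. The calculation gives this much: at 3% of the stretch of the path in which the bonds change the electronic energy at B3LYP-D3(BJ)/def2-SVP in the gas phase is 28.7 kcal/mol above the complex of the two partners, with N5-C6 at 2.35 Å (bond order 0.03), C1-O3 at 2.15 Å (0.07).

Where is the top? The calculation says that the transition state lies at 48% of the stretch of the path in which the bonds change. On the position: the blind forecast that the transition state would be late does not hold: judged by how far the bond changes have come, the transition state is central.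

How high is the top? The calculation gives a 58.0 kcal/mol barrier in electronic energy above the complex of the two partners at B3LYP-D3(BJ)/def2-SVP in the gas phase. Beside it stands a 55.1 kcal/mol barrier in electronic energy above the complex of the two partners at ωB97M-V/def2-TZVP//B3LYP-D3(BJ)/def2-SVP in the gas phase. On the height: the blind forecast of 40.0 kcal/mol for the barrier in electronic energy above the complex of the two partners at B3LYP-D3(BJ)/def2-SVP in the gas phase came out 18.0 kcal/mol too low.

I go on past the top and look at the same two contacts again. There, at 75% of the stretch of the path in which the bonds change the electronic energy at B3LYP-D3(BJ)/def2-SVP in the gas phase is 43.4 kcal/mol above the complex of the two partners, with N5-C6 at 1.83 Å (bond order 0.71), C1-O3 at 1.56 Å (0.82).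

Which of the two new bonds changes at which place? For one, N5-C6 is half changed at 55% of the stretch of the path in which the bonds change. For the other, C1-O3 is half changed at 48% of that stretch. On the sequence: the blind forecast that N5-C6 would change before C1-O3 along the path has the numbers leaning against it: they put C1-O3 ahead, though not by enough on every measure for a firm call.

One question remains, whether the path pauses anywhere. On the shape: the forecast that the path would run in one stage holds: along the path the bonds change in one stage.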